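Bonds to make and break, labels as in `[CH:7]#[N+:3][NH-:2].O=[N+]([O-])c1ccc([C:9]#[CH:8])cc1>>O=[N+]([O-])c1ccc(-[c:9]2[cH:7][n:3][nH:2][cH:8]2)cc1`: C7-C9 and N2-C8 are new, and no bond is lost outright. The step drawn here, read from left to right, is a 1,3-dipolar cycloaddition of a nitrile imine to an alkyne.

Left side, two molecules. The nitrile imine `[CH:7]#[N+:3][NH-:2]` is the bare parent, a chain of C7, N3 and N2, with a triple bond C7-N3, formal plus on N3 and formal minus on N2. C7 and N2 carry one hydrogen each. The alkyne `[CH:8]#[C:9]c1ccc([N+](=O)[O-])cc1` is a benzene ring with a nitro group para to the triple bond C9-C8. C9 carries the ring, and C8 is the terminal carbon with its one hydrogen.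

Right side, one molecule: `O=[N+]([O-])c1ccc(-[c:9]2[cH:7][n:3][nH:2][cH:8]2)cc1`, a pyrazole with a para-nitrophenyl group. The five-membered ring runs C9, C7, N3, N2, C8 and back to C9. Aryl-bearing C9 has bonded to C7, and terminal C8 to N2, which puts the aryl group on the one ring carbon with no nitrogen neighbour. In a drawing with localised bonds, C7-N3 and C9-C8 are now double bonds. The formal charges on N3 and N2 are gone, and N2 is the ring nitrogen with the hydrogen.

The energies are electronic, in the gas phase; by reaction energy is meant the difference between the separate, relaxed molecules of the two sides; the geometries come from B3LYP-D3(BJ)/def2-SVP and stay the same at both levels. From M06-2X/def2-TZVP to ωB97M-V/def2-TZVP this step's reaction energy goes from -108.5 kcal/mol to -111.5 kcal/mol; the shift is -3.0 kcal/mol. Among the 384 steps counted for this class, the median shift is -4.0 kcal/mol, with eight of ten between -5.1 kcal/mol and -3.1 kcal/mol; this step, one of those counted, lies over that span. Given a further step of the class, the estimate of the reaction energy at ωB97M-V/def2-TZVP is the value at M06-2X/def2-TZVP less 4.0 kcal/mol, give or take 1.1 kcal/mol, that span's farthest reach from its median; the margin is on the shift between the two levels alone, not on how accurate either level is. For this step the rule yields -108.5 kcal/mol less 4.0 kcal/mol, that is -112.5 kcal/mol; the value computed at ωB97M-V/def2-TZVP is -111.5 kcal/mol; 1.0 kcal/mol apart, inside the margin; a step beyond the span's end nearer the median can still lie inside the margin, which is the span's longer side.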